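What happens to the atoms when this alcohol meets this aldehyde, and how high is the barrier of the step?

Let us start with the groups that the drawing puts on and next to the reacting atoms: `[CH3:3][OH:6].COC(C[CH:1]=[O:2])OC>>[CH2:3]=[O:6].COC(C[CH2:1][OH:2])OC`. The step drawn here, read from left to right, is an uncatalysed transfer of two hydrogens from an alcohol to a carbonyl group.

The alcohol is methanol, `[CH3:3][OH:6]`. Its carbon C3 bears three hydrogens, H3 among them, and a single bond to O6, and O6 bears H6. The other molecule is the aldehyde `COC(C[CH:1]=[O:2])OC`. Its carbon C1 bears one hydrogen and a double bond to O2, and O2 bears no hydrogen. Next to C1 stands a methylene group, and beyond that a carbon with two methoxy groups.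

Four bonds to hydrogen are involved. H3-C3 breaks and H3-C1 forms, while O6-H6 breaks and H6-O2 forms. C3-O6 rises to a double bond, and C1-O2 drops to a single bond. What is new on the right is formaldehyde, `[CH2:3]=[O:6]`, and the alcohol `COC(C[CH2:1][OH:2])OC`, in which C1 now bears two hydrogens and O2 bears the former H6.

One level throughout, B3LYP-D3(BJ)/def2-SVP, gas phase, geometries and harmonic frequencies included; in this class two molecules meet at the saddle point; each barrier is taken from the separated molecules. A barrier with zero-point energy is the electronic barrier plus the change in the energy that vibrations retain at absolute zero. A correction of -1.7 kcal/mol leads from this step's barrier of 18.5 kcal/mol in electronic energy to 16.8 kcal/mol with zero-point energy. Among 131 steps of this class the correction runs from -2.9 kcal/mol to -2.0 kcal/mol in four cases of five, with -2.4 kcal/mol as its median; the step told here lies over that range. Taking 2.4 kcal/mol off the electronic barrier of each of these steps gave the one with zero-point energy to within 0.5 kcal/mol in at least four cases in five: the margin to keep. Tried on this step: 18.5 kcal/mol with 2.4 kcal/mol taken off comes to 16.1 kcal/mol; the calculation gives 16.8 kcal/mol: 0.7 kcal/mol off, outside the margin. This step's electronic barrier is better taken from ωB97M-V/def2-TZVP, which on the same geometries gives 28.8 kcal/mol.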